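`C[C@@H]1[C@@H](C(=O)N(C)C)[C@H:7]2[N:4]=[N:3][C@@H:1]1[CH:5]=[N:6]2`

The dimethylamide group sits on the ring carbon next to C7, and the methyl group sits on the ring carbon next to C1. C7 carries N4 and N6, while C1 carries N3 and C5. C1 and C7 are the two bridgeheads of the bicycle. The azo bridge N3-N4 spans them, and the bridge of C5 and N6 spans them as well.

The reaction as drawn is `C[C@@H]1[C@@H](C(=O)N(C)C)[C@H:7]2[N:4]=[N:3][C@@H:1]1[CH:5]=[N:6]2>>C[C@@H]1[C@@H](C(=O)N(C)C)[CH:7]=[N:6][CH:5]=[CH:1]1.[N:3]#[N:4]`.

As drawn, from left to right, this step is a retro-Diels-Alder loss of dinitrogen from the bicyclic adduct of an azine and an alkene.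

What has to change? C1-N3 and N4-C7 break, and N3 and N4 leave as dinitrogen. C1-C5 rises to a double bond, C7-N6 rises to a double bond, and N6-C5 drops to a single bond.

What could be foreseen from the structures? The forecaster reasoned that six electrons would move in a cyclic array. It expected the azo unit to be eager to become dinitrogen. It reasoned that the pi bonds developing at C1 and C7 would be set up by their unsaturated partners C5 and N6. It judged the methyl and dimethylamide groups to be spectators. The forecaster inferred its barrier from these features.

For the overall energy, the forecaster reasoned that dinitrogen would be an exceptionally stable product. It expected two sigma bonds to be traded for a very strong triple bond. The remaining ring should gain a conjugated system of double bonds.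

How high is the climb? Energies are given in electronic energy at ωB97M-V/def2-TZVP//B3LYP-D3(BJ)/def2-SVP in the gas phase, unless something else is named, and a barrier is counted from the reactant at its lowest located minimum. The calculation places the saddle point at a barrier of 11.0 kcal/mol in electronic energy above the reactant at its lowest located minimum at ωB97M-V/def2-TZVP//B3LYP-D3(BJ)/def2-SVP in the gas phase. The blind forecast of 23.0 kcal/mol for the barrier in electronic energy above the reactant at its lowest located minimum at ωB97M-V/def2-TZVP//B3LYP-D3(BJ)/def2-SVP in the gas phase was 12.0 kcal/mol too high.

What does the kind of energy do to that figure? Adding zero-point energy brings a barrier of 9.0 kcal/mol in electronic energy with zero-point energy above the reactant at its lowest located minimum at ωB97M-V/def2-TZVP//B3LYP-D3(BJ)/def2-SVP in the gas phase. Next comes enthalpy, with a barrier of 9.3 kcal/mol in enthalpy above the reactant at its lowest located minimum at ωB97M-V/def2-TZVP//B3LYP-D3(BJ)/def2-SVP in the gas phase. Free energy with harmonic modes comes to a barrier of 8.7 kcal/mol in free energy (harmonic, 1 atm) above the reactant at its lowest located minimum at ωB97M-V/def2-TZVP//B3LYP-D3(BJ)/def2-SVP in the gas phase. Low modes treated after Grimme give a barrier of 8.8 kcal/mol in free energy (low modes after Grimme, 1 atm) above the reactant at its lowest located minimum at ωB97M-V/def2-TZVP//B3LYP-D3(BJ)/def2-SVP in the gas phase.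

What remains is the reference state. The standard state of a free energy for dissolved molecules is a fixed concentration of each species, in place of a fixed pressure. That reference gives a barrier of 8.7 kcal/mol in free energy (harmonic, 1 M) above the reactant at its lowest located minimum at ωB97M-V/def2-TZVP//B3LYP-D3(BJ)/def2-SVP in the gas phase for harmonic modes and a barrier of 8.8 kcal/mol in free energy (low modes after Grimme, 1 M) above the reactant at its lowest located minimum at ωB97M-V/def2-TZVP//B3LYP-D3(BJ)/def2-SVP in the gas phase for the low-mode treatment.

Where does the step lead? The path ends in a -35.7 kcal/mol reaction energy in electronic energy between the minima at the two ends of the path at ωB97M-V/def2-TZVP//B3LYP-D3(BJ)/def2-SVP in the gas phase. The same two minima show a -33.6 kcal/mol reaction energy in electronic energy between the minima at the two ends of the path at B3LYP-D3(BJ)/def2-SVP in the gas phase. The two sides show a -33.9 kcal/mol reaction energy in electronic energy between the separate, relaxed molecules of the two sides at ωB97M-V/def2-TZVP//B3LYP-D3(BJ)/def2-SVP in the gas phase. The blind forecast of -48.0 kcal/mol for the reaction energy in electronic energy between the separate, relaxed molecules of the two sides at ωB97M-V/def2-TZVP//B3LYP-D3(BJ)/def2-SVP in the gas phase was 14.1 kcal/mol too low.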